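`C[n:6]1[c:8](-[c:3]2[c:7](cc(c(C(=O)c3cc(ccc3)C(F)(F)F)[c:4]2O)OC)[O:2]C)[cH:5]cn1`

A benzene ring and a five-membered ring with two neighbouring nitrogens are joined by a single bond, C3-C8, in `C[n:6]1[c:8](-[c:3]2[c:7](cc(c(C(=O)c3cc(ccc3)C(F)(F)F)[c:4]2O)OC)[O:2]C)[cH:5]cn1`, molecule A. The benzene ring also carries a second methoxy group, and a ketone carbonyl links it to another benzene ring with a trifluoromethyl group. Next to the axis of molecule A, C7 bears a methoxy group, C4 bears a hydroxy group, N6 bears a methyl group and C5 bears a hydrogen. A neural network potential named OrbMol v2 gave both geometries and energies.

Now turn to `c1cc[c:9]([c:12](-[c:11]2[c:15](=[O:10])[nH]c(c[c:13]2O)CC(C)C)[cH:14]1)[O:16]C`, molecule B, where a benzene ring meets a six-membered ring through the single bond C12-C11. That second ring holds one nitrogen with its hydrogen, and an isobutyl group sits on the carbon next to that nitrogen. What stands beside the bond? Of the four atoms beside the axis of molecule B, C14 bears a hydrogen, C9 bears a methoxy group, C15 bears a carbonyl oxygen and C13 bears a hydroxy group.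

Your third case, `c1(=O)oc2c[c:24](O)[c:17]([cH:21]c2cc1C(O)=O)-[c:23]1[cH:18]ccc[c:19]1[O:20]C`, molecule C, again has a benzene ring, bonded through C23-C17 to a fused pair of six-membered rings. One ring of the pair is all carbon; the other holds a ring oxygen, a carbonyl group beside that oxygen and a carboxylic acid group on the next carbon. And what stands beside this bond? Around C23-C17 of molecule C, C18 bears a hydrogen, C19 bears a methoxy group, C21 bears a hydrogen and C24 bears a hydroxy group. In each the step is a biaryl-type turn through the plane.

Which atoms meet as each ring swings past its partner? Going through the plane brings C7 of molecule A past C5 and C4 past N6. Going through the plane brings C9 of molecule B past C15 and C14 past C13. In the flat form of molecule C C19 lines up with C21, and C18 with C24. Does anything move along with the ring? The group joined through O16-C9 of molecule B turns as well. How far does each axis swing? The twist about C3-C8 of molecule A is about 60° at the outset, 1° at the top and about 65° at the finish. At the top the twist of one ring against the other of molecule B comes to 8°; it is about 65° at the outset and about 70° at the finish. The twist of one ring against the other of molecule C moves from about 60° through 0° at the top to about 55°.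

How do the three barriers rank? Take them one at a time, in the order you met them. Barriers count from the first minimum, as gas-phase electronic energy. The first case costs you a climb of 14.9 kcal/mol to the saddle point for molecule A. One starting conformer of each molecule was followed. Which contact is the tightest on the way? At the top, where C7 of molecule A meets C5, O2···H5 is down to 2.04 Å. How do the two ends compare? The end minus the start of molecule A is 0.2 kcal/mol, too little to call one the lower.

The second case demands a 21.6 kcal/mol barrier for molecule B. And its tightest contact? At the top, where C9 of molecule B meets C15, O16···O10 is down to 2.53 Å. And its two ends? The end of molecule B lies 2.9 kcal/mol above the start. The potential was fitted to ωB97M-V with def2-TZVPD.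

The third case takes a climb of 8.7 kcal/mol to the saddle point for molecule C. And the contact here? At the top, where C19 of molecule C meets C21, O20···H21 is down to 1.93 Å. Each molecule has one computed transition state here, and more may exist. And the ends here? The end minus the start of molecule C comes to 0.1 kcal/mol, and the two count as level. The barriers rise in the order molecule C, molecule A, molecule B. Look again at the drawings: a ketone bridge in molecule A, an isobutyl group in molecule B, a fused ring pair in molecule C. These are different molecules, so a gap in barrier need not come from the axis alone.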